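Note to self on one blind forecast. The forecaster saw the structures, the bonds that change, the level, the medium and what was asked, and it saw no number of the calculation.

The step as drawn: `C/[N:7]=[N+:2](\C)[N-:8]C(=O)C(F)(F)F.C1C[CH:1]=[CH:3]O1>>C[N:7]1[N:2](C)[N:8](C(=O)C(F)(F)F)[C@H:3]2OCC[C@@H:1]12`. As drawn, from left to right, this step is a 1,3-dipolar cycloaddition of an azimine to an alkene. Partner A is `C/[N:7]=[N+:2](\C)[N-:8]C(=O)C(F)(F)F`, which bears N2, N7 and N8, and partner B is `[CH:1]1=[CH:3]OCC1`, which bears C1 and C3.

Reading partner A along its chain: N7 carries a methyl group and is double-bonded to N2, N2 carries a methyl group and the formal plus charge, and N8 carries the formal minus charge and the trifluoroacetyl group. Partner B is a five-membered ring holding one oxygen. Its double bond joins C1 and C3, and C3 is the carbon bonded to the ring oxygen. Two bonds form, N7-C1 and N8-C3. N7-N2 drops to a single bond, and C1-C3 drops to a single bond. The product as drawn has two five-membered rings sharing one edge. The path in question is the exo one, with the rest of the ring that holds C1 and C3 pointing away from N2.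

The forecaster reasoned from the structures that the ring oxygen would donate into the double bond and leave C1 electron-rich and C3 electron-poor. The forecaster judged the dipole to be polarized the complementary way. N8 was thought to be the nucleophilic end that would attack C3, and N7 should be the electrophilic end that would accept density from C1. The forecaster concluded that N8-C3 should be the short bond at the saddle point and that N7-C1 should still be long. The forecaster reasoned that the trifluoroacetyl group would lower the frontier orbitals of the dipole and sharpen its electrophilic character. The forecaster expected that pairing with the alkene to keep the barrier in check. The cost would lie in the lost conjugation of the dipole and the partial loss of the alkene pi bond. The forecaster judged the transition state to be central.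

Now the calculation. Along the path the bonds change in one stage, and the saddle point has a single imaginary frequency of 286i cm-1.

Start at the N7 end. The optimised transition state has an N7-C1 distance of 2.07 Å at the transition state, set against an N7-C1 distance of 1.46 Å at the product end of the path. The blind forecast of 2.35 Å for N7-C1 at the transition state was 0.28 Å too long.

Over at the N8 end the geometry shows an N8-C3 distance of 2.29 Å, set against an N8-C3 distance of 1.48 Å at the product end of the path. The blind forecast of 2.05 Å for N8-C3 at the transition state was 0.24 Å too short.

One convention for the next numbers: by bond order is meant the Wiberg bond order in the IAO basis, by charge the IAO charge, at B3LYP-D3(BJ)/def2-SVP. The saddle point carries an N7-C1 bond order of 0.41 at the transition state and an N8-C3 bond order of 0.24. Inside the partners, the same structure has an N7-N2 bond order of 1.33 and a C1-C3 bond order of 1.39. Put on a scale from one end of the path to the other, N7-C1 stands at 42% of its change in bond order, and N8-C3 stands at 26% of its change in bond order. On average the two forming bonds stand at 34% of their change in bond order, alongside a synchronicity of 0.76 at the transition state. The blind forecast that the transition state would be central does not hold: this is an early transition state.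

Between the partners, partner A has taken up 0.22 e of charge at the transition state. On the frontier orbitals, the gap from the HOMO of partner B to the LUMO of partner A at B3LYP-D3(BJ)/def2-SVP, 3.0 eV, is smaller than the gap from the HOMO of partner A to the LUMO of partner B at B3LYP-D3(BJ)/def2-SVP, 8.0 eV.

Now the energies. The level is ωB97M-V/def2-TZVP//B3LYP-D3(BJ)/def2-SVP in the gas phase and the energies are given in electronic energy, unless something else is named; a barrier is counted from the complex of the two partners. Bending each partner into its saddle-point shape has a price: the electronic distortion energy of partner A at B3LYP-D3(BJ)/def2-SVP in the gas phase, 9.9 kcal/mol, is larger than that of partner B, 7.3 kcal/mol. Opposite that price stands an electronic interaction energy of -17.9 kcal/mol between the two distorted partners at the transition state at B3LYP-D3(BJ)/def2-SVP in the gas phase. For the full step the calculation has a reaction energy in electronic energy between the minima at the two ends of the path at ωB97M-V/def2-TZVP//B3LYP-D3(BJ)/def2-SVP in the gas phase that comes to -34.7 kcal/mol.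

Last comes the height of the climb. With the saddle point and the minima on both sides kept as optimised at B3LYP-D3(BJ)/def2-SVP, the barrier in electronic energy above the complex of the two partners in the gas phase comes to 11.0 kcal/mol at B3LYP-D3(BJ)/def2-SVP, 13.4 kcal/mol at B3LYP/6-31G(d), 14.6 kcal/mol at M06-2X/6-31G(d), 17.3 kcal/mol at M06-2X/def2-TZVP and 17.0 kcal/mol at ωB97M-V/def2-TZVP. The blind forecast of 14.0 kcal/mol for the barrier in electronic energy above the complex of the two partners at ωB97M-V/def2-TZVP//B3LYP-D3(BJ)/def2-SVP in the gas phase was 3.0 kcal/mol too low.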